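How do the two reactions drawn below compare, from the bonds that change in each to what the calculation finds for them?

The first reaction starts from `C/C(=C\N)C[C:7](O)=[O:5]` and `[H][H]`. The second reaction starts from `C#[C:9][C:12](=O)O` and `C[CH:2]=[CH2:4]`.

Begin with the organic partner of the first reaction. It bears a carboxylic acid group whose carbon is C7; O5 is the doubly bonded oxygen, and an unlabelled hydroxyl group sits on the same carbon. C7 is tied to a methylene group, and that methylene group is tied to an alkene carbon bearing a methyl group. The other alkene carbon bears an amino group. The partner is molecular hydrogen, the atoms Ha and Hb joined by a single bond.

The second reaction also contains a carboxylic acid group. Its carbon is C12, which carries a doubly bonded oxygen and a hydroxyl group and is joined directly to C9, the inner carbon of a terminal alkyne. Its partner is a three-carbon alkene: C2 carries the methyl group, C4 is the methylene end, and C2-C4 is the double bond.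

The first reaction ends at `C/C(=C\N)C[CH:7](O)[OH:5]`. Reading the labels across the arrow, Ha-Hb breaks. Hb goes to carbon, where C7-Hb forms. Ha goes to oxygen, where O5-Ha forms. C7-O5 drops to a single bond. The acid group has gone: C7 now carries two hydroxyl groups and the hydrogen Hb. The methylene group, the alkene, its methyl group and the amino group stand in the product as they stood in the starting structure, and the carbon skeleton is neither cut nor extended. At the transition state the reacting atoms form a ring of four atoms, running from C7 to O5 to Ha to Hb and back to C7.

The second reaction ends at `C#[C:9][CH:2](C)[CH2:4][C:12](=O)O`. Here C12-C9 breaks, which parts the acid group from the alkyne. C2-C9 forms, and the alkyne now sits on the carbon that bears the methyl group. C4-C12 forms, and the acid group now sits on the former methylene end. C2-C4 drops to a single bond. The product is a chain of five carbons: the terminal alkyne, then C2 with its methyl branch, then C4, then the acid carbon C12. The triple bond and the acid group are both still there at the end, each in a new place. At the transition state the reacting atoms again form a ring of four atoms, running from C2 to C9 to C12 to C4 and back to C2.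

One scheme describes both drawings. A single bond opens, and its two end atoms add across the two ends of a double bond. In each reaction two bonds form, one bond breaks, and one double bond drops to a single bond. The atoms differ throughout. In the first reaction the single bond that opens joins two hydrogens, and the double bond joins carbon to oxygen inside the acid group. In the second reaction the single bond that opens joins two carbons, and the double bond joins two carbons of the alkene. The acid group also plays a different part in each: in the first reaction it takes up the new atoms and is lost, and in the second reaction it is itself the piece that moves and survives.

Laid side by side, the two drawings part at the atoms of the changing bonds: in the first reaction a hydrogen is among the atoms whose bonds form or break, in the second reaction none is; both start from two molecules and end as one; the two are paired because their electronic barriers lie within 5.0 kcal/mol, their heavy atoms within three, they share no molecule and are not of one class.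

The level is ωB97M-V/def2-TZVP on geometries from B3LYP-D3(BJ)/def2-SVP in the gas phase throughout; each barrier is counted from the separated molecules. A frequency calculation at B3LYP-D3(BJ)/def2-SVP gives the zero-point and thermal terms; the temperature is 298.15 K.

The first reaction's barrier in kcal/mol: electronic energy 69.9; with zero-point energy 71.7; enthalpy 69.8; free energy (harmonic, 1 atm) 79.4; free energy (low modes after Grimme, 1 M) 77.1.

From electronic energy to free energy, the second reaction's barrier in kcal/mol reads 70.4 (electronic energy), 70.2 (zero-point energy added), 69.6 (enthalpy), 82.5 (free energy, harmonic, 1 atm), 80.8 (free energy, low modes after Grimme, 1 M).

Moving the standard state from 1 atm to 1 M lowers both free-energy barriers by 1.9 kcal/mol at 298.15 K (RT ln 24.46): in each reaction two molecules become one saddle point. What is left of the last step once the standard state is set aside, about -0.4 in the first reaction and about +0.3 kcal/mol in the second, is the low modes' treatment after Grimme.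

The two barriers, within 1.0 kcal/mol of each other in electronic energy, lie 3.7 kcal/mol apart in free energy (low modes after Grimme, 1 M), the second reaction's the higher. Zero-point energy changes the first reaction's barrier less the second's by +2.0, the step to enthalpy by -1.3, the step to free energy by -3.3 and the last step by -0.6 kcal/mol: -3.2 kcal/mol in all, from -0.5 kcal/mol in electronic energy to -3.7 kcal/mol in free energy (low modes after Grimme, 1 M); a plus raises the first reaction's barrier against the second's. Of the four steps the step to free energy moves the gap most; among pairs of this kind (a hydrogen at the changing bonds in one reaction alone; both from two molecules to one) chosen as this one is, computed alike, in which one step leads at all, it is that step in 42 of every 100; the step to free energy and zero-point energy pull against each other. Going from enthalpy to free energy (harmonic, 1 atm) moves the second reaction's barrier by +12.9 and the first reaction's by +9.6 kcal/mol: the second reaction's step is the higher by 3.3 kcal/mol. Of the first reaction's step of +9.6 kcal/mol from enthalpy to free energy (harmonic, 1 atm), translation gives +8.3, rotation +0.9, the vibrations +0.4 kcal/mol. The second reaction: translation +10.7, rotation +5.7, vibrations -3.5 kcal/mol: together the step of +12.9 kcal/mol from enthalpy to free energy (harmonic, 1 atm). From the motion of whole molecules (translation and rotation) come 7.2 kcal/mol between the two steps, and 3.9 kcal/mol of that is taken back by the vibrations; in 82 of 100 pairs of this kind in which this step leads the larger of the two differences comes from the motion of whole molecules. In 67 of 100 pairs of this kind the zero-point step is the lower where a hydrogen is among the atoms whose bonds form or break; in this pair it is the other way round; here every pair of the kind is counted, whichever step leads, and only the two zero-point steps are compared.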